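Student: Which bonds change in this step, and what sits at the atoms that react?

Tutor: Let us begin with the groups at the reacting atoms, in the reaction as drawn: `Fc1c(F)c(F)c(N2CC[C:8](=[O+:4][O-:1])CC2)c(F)c1F>>Fc1c(F)c(F)c(N2CC[C:8]3(CC2)[O:1][O:4]3)c(F)c1F`. As drawn, from left to right, this step is a closure of a carbonyl oxide to a dioxirane.

The left side is one molecule, and its skeleton is a six-membered ring holding one nitrogen. A pentafluorophenyl group is attached to that nitrogen, and all five fluorines stand on this aryl ring. The reacting carbon, C8, is a member of the saturated ring, two methylene groups away from the nitrogen in either direction, and it bears no hydrogen. C8 carries a double bond to O4. O4 has a formal positive charge and a single bond to O1. O1 has a formal negative charge and no further bond; it is the end of a chain of three atoms that starts at C8. The right side is also one molecule, and it has no formal charge anywhere. Its new feature is a three-membered ring of one carbon and two oxygens, and that ring shares its carbon with the six-membered ring. On the right, C8-O1 is a new bond, and it closes that ring of three atoms. C8-O4 drops to a single bond. C8 now carries single bonds to both oxygens, and the formal charges on O4 and O1 are gone.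

The class is one in which one molecule becomes another; the geometries, the harmonic frequencies and the energies all come from one level, B3LYP-D3(BJ)/def2-SVP in the gas phase; the two reaction energies told here are taken between the reactant and the product, each at its lowest located minimum, as the product side's energy less the reactant side's. This step's reaction energy is -21.2 kcal/mol in electronic energy and -20.6 kcal/mol with zero-point energy: a correction of +0.6 kcal/mol. Zero-point energy is what vibrations hold even at absolute zero, and the correction is its change from the reactant side to the product side; the number of molecules stays the same, so no free motion is traded for vibration: the correction comes from vibrations that have grown stiffer or softer. For the 17,607 computed steps of whatever class in which one molecule becomes another, the largest with 26 non-hydrogen atoms, the middle one of the corrections is 0.0 kcal/mol; four in five stay between -0.9 kcal/mol and +1.9 kcal/mol; so the rule by the count of molecules reads, for a step of no known class: its electronic reaction energy unchanged, with 1.9 kcal/mol as the margin. Within the class, over 32 counted steps, the correction has its median at +0.6 kcal/mol; +0.3 kcal/mol to +0.8 kcal/mol holds four of five; this step lies inside that range. For a further step of the class: add 0.6 kcal/mol to its electronic reaction energy to obtain the one with zero-point energy; margin 0.3 kcal/mol, and at least four in five of the counted corrections lie that near the median; such a margin covers the correction alone and says nothing of how accurate either reaction energy is. This step by the count of molecules: -21.2 kcal/mol unchanged, against -20.6 kcal/mol from the calculation, a gap of 0.6 kcal/mol, inside the count's margin of 1.9 kcal/mol. With the class's median, -21.2 kcal/mol plus 0.6 kcal/mol, the estimate for this step, -20.6 kcal/mol, meets the computed value to the tenth; of the two the class's rule lands nearer.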